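What could the forecaster see, and what not? It saw the structures, the bonds that change, the level, the medium and what was asked; it saw no number of the calculation. So the first thing to establish is what the drawing itself offers. The reaction as drawn is `C1CC([N+:5]#[C-:9])C1.CS[c:10]1[n:7][n:3][c:8](SC)[n:1][n:6]1>>CS[C@:10]12[C:9](=[N:5]C3CCC3)[C@:8](SC)([N:3]=[N:7]1)[N:1]=[N:6]2`. As drawn, from left to right, this step is a [4+1] cycloaddition of an isocyanide to a 1,2,4,5-tetrazine. Partner A is `[C-:9]#[N+:5]C1CCC1`, which bears N5 and C9, and partner B is `CS[c:10]1[n:7][n:3][c:8](SC)[n:1][n:6]1`, which bears N1, N3, N6, N7, C8 and C10.

What can be read off those structures? Partner A ends in a carbon with a formal negative charge, joined to a positively charged nitrogen that carries the cyclobutyl ring. Partner B is a six-membered ring of four nitrogens and two carbons. C10 and C8 stand opposite each other in it, and each carries a methylthio group. Two bonds form, C9-C10 and C9-C8, and both go to the same carbon of partner A. On the product side, C9 is drawn with a double bond to N5, and N6-N1 and N3-N7 are drawn as double bonds in two bridges between C10 and C8.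

What follows from that alone? The forecaster reasoned that the four ring nitrogens would leave the ring short of electrons. It reasoned that C9 would donate its lone pair into the empty orbital of the ring. The forecaster expected the two methylthio groups to temper that demand. The forecaster reasoned that giving up the ring would cost energy and that closing both bonds would repay it. The forecaster concluded that the transition state would be central. The forecaster reasoned that a single lone pair on its approach would make the two new bonds unequal, with C9-C10 the shorter and C9-C8 still long. It also guessed a single value for the barrier.

Each of these claims needs its number. Does a saddle point exist that joins the two sides? The calculation locates one with a single imaginary frequency of 282i cm-1. What separates C9 from C10 there? The optimised structure has a C9-C10 distance of 1.90 Å at the transition state. The forecast of 2.05 Å for C9-C10 turned out 0.15 Å too long, which counts as a hit. The partner distance on the other side of the ring needs its own check, and the structure has a C9-C8 distance of 2.07 Å. The forecast of 2.55 Å for C9-C8 turned out 0.48 Å too long. For comparison, the finished cage has a C9-C10 distance of 1.58 Å at the product end of the path and a C9-C8 distance of 1.57 Å. Which atoms does the imaginary mode move? C9-C10 makes up 70% of the stretching of the two forming bonds in the imaginary mode, and C9-C8 makes up 30% of the stretching of the two forming bonds in the imaginary mode.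

Distances give one measure, and bond orders give another. The charges are IAO charges and the bond orders are of Wiberg's kind, in the IAO basis, at B3LYP-D3(BJ)/def2-SVP. At the saddle point the calculation finds a C9-C10 bond order of 0.47 at the transition state and a C9-C8 bond order of 0.35. The nitrogen pairs show an N6-N1 bond order of 1.63 and an N3-N7 bond order of 1.60. Around C10 stand a C10-N6 bond order of 1.13 and a C10-N7 bond order of 1.14. Around C8 stand an N1-C8 bond order of 1.17 and a C8-N3 bond order of 1.18. Partner A's own link has a C9-N5 bond order of 2.46. What share of the change do the new bonds carry at this point? C9-C10 stands at 57% of its change in bond order, and C9-C8 stands at 41% of its change in bond order. The two forming bonds have made 49% of their change in bond order on average, with a synchronicity of 0.84 at the transition state. The blind forecast that the transition state would be central holds: the saddle point is central.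

What do the atomic charges do on the way there? C9 shows a charge of -0.13 e on C9 at the reactant end of the path and a charge of 0.09 e on C9 at the transition state. C10 shows a charge of 0.07 e on C10 at the reactant end of the path and a charge of 0.05 e on C10 at the transition state. C8 shows a charge of 0.09 e on C8 at the reactant end of the path and a charge of 0.04 e on C8 at the transition state.

Which frontier orbitals lie closest across the two partners? Partner A has the HOMO of partner A at -8.1 eV at B3LYP-D3(BJ)/def2-SVP and the LUMO of partner A at 0.6 eV at B3LYP-D3(BJ)/def2-SVP. Partner B has the HOMO of partner B at -6.4 eV at B3LYP-D3(BJ)/def2-SVP and the LUMO of partner B at -2.9 eV at B3LYP-D3(BJ)/def2-SVP. The gap from the HOMO of partner B to the LUMO of partner A at B3LYP-D3(BJ)/def2-SVP, 7.0 eV, is larger than the gap from the HOMO of partner A to the LUMO of partner B at B3LYP-D3(BJ)/def2-SVP, 5.1 eV.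

That leaves the energies, and they need a stated convention. The level is ωB97M-V/def2-TZVP//B3LYP-D3(BJ)/def2-SVP in the gas phase, the energies are given in electronic energy and a barrier is counted from the separated molecules, unless something else is named. The step as a whole comes to a reaction energy of -1.6 kcal/mol in electronic energy between the separate, relaxed molecules of the two sides at ωB97M-V/def2-TZVP//B3LYP-D3(BJ)/def2-SVP in the gas phase. Does a surrounding continuum shift the barrier? In one test, the barrier, counted from the separated molecules, moves by 0.3 kcal/mol on the way from the gas phase into a conductor-like polarizable continuum model of acetonitrile, at B3LYP-D3(BJ)/def2-SVP, in electronic energy: the two values count as about the same. In a second, the barrier, counted from the separated molecules, rises by 1.5 kcal/mol on the way from the gas phase into the SMD (solvation model based on density) continuum model of acetonitrile, at B3LYP-D3(BJ)/def2-SVP, in electronic energy. In a third, the barrier, counted from the separated molecules, moves by 0.4 kcal/mol on the way from the gas phase into a conductor-like polarizable continuum model of toluene, at B3LYP-D3(BJ)/def2-SVP, in electronic energy: the two values count as about the same. In the fourth, the barrier, counted from the separated molecules, rises by 2.3 kcal/mol on the way from the gas phase into the SMD (solvation model based on density) continuum model of toluene, at B3LYP-D3(BJ)/def2-SVP, in electronic energy. How high is the barrier itself, and what does each method say? On the geometries optimised at B3LYP-D3(BJ)/def2-SVP, the saddle point's and those of the minima on both sides, the barrier in electronic energy above the separated molecules in the gas phase comes to 15.0 kcal/mol at B3LYP-D3(BJ)/def2-SVP, 21.4 kcal/mol at B3LYP/6-31G(d), 15.2 kcal/mol at M06-2X/6-31G(d), 17.3 kcal/mol at ωB97X-D/6-311+G(d,p) and 18.7 kcal/mol at ωB97M-V/def2-TZVP. The blind forecast of 18.0 kcal/mol for the barrier in electronic energy above the separated molecules at ωB97M-V/def2-TZVP//B3LYP-D3(BJ)/def2-SVP in the gas phase turned out 0.7 kcal/mol too low, which counts as a hit.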